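A forecaster working blind could see the drawn structures, the bonds that change, the level and the medium, but no number of the calculation. The reaction as drawn is `CC(C)=[C:3]=[O:6].CC[C:7](C)=[C:4]=O>>CC[C@@:7]1(C)[C:3](=C(C)C)[O:6][C:4]1=O`. The step drawn here, read from left to right, is a [2+2] cycloaddition of two ketenes to a 4-alkylidene beta-lactone (the diketene type). Partner A is `CC(C)=[C:3]=[O:6]`, which bears C3 and O6, and partner B is `CC[C:7](C)=[C:4]=O`, which bears C4 and C7. C3 is the central carbon of partner A and carries O6. C7 is the terminal carbon of partner B and bears an ethyl and a methyl group, and C4 is the central carbon next to it. Two bonds form, C7-C3 and C4-O6. The product holds a four-membered ring. In that ring C7 is quaternary, C3 carries the isopropylidene group through an exocyclic double bond, and C4 is a carbonyl carbon.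

The forecaster reasoned that the central carbon C3 would be electrophilic and that the terminal carbon C7 would be nucleophilic. The forecaster expected C7-C3 to form first and to be clearly advanced at the transition state. It reasoned that C4-O6 would lag behind and would still be long there. The forecaster thought that the alkyl groups on C7 would make partner B more nucleophilic but, with those beside C3, would also hinder the approach. It reasoned that the joining of two fully substituted carbons would add to the barrier above the complex. The forecaster assumed that part of the entropy loss would already be paid in the complex. The forecaster concluded that a carbon-carbon bond part-way formed and a carbon-oxygen bond only beginning would place the transition state midway along the path. The forecaster guessed a value for the barrier and for both forming lengths.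

The energies come next. Barriers are counted from the complex of the two partners; unless something else is named they are given in free energy (low modes after Grimme, 1 M), in the gas phase, at ωB97M-V/def2-TZVP//B3LYP-D3(BJ)/def2-SVP. The calculation opens with a barrier of 21.3 kcal/mol in electronic energy above the separated molecules at B3LYP-D3(BJ)/def2-SVP in the gas phase. The step itself needs a barrier of 29.8 kcal/mol in free energy (low modes after Grimme, 1 M) above the complex of the two partners at ωB97M-V/def2-TZVP//B3LYP-D3(BJ)/def2-SVP in the gas phase; the blind forecast of 30.0 kcal/mol for the barrier in free energy (low modes after Grimme, 1 M) above the complex of the two partners at ωB97M-V/def2-TZVP//B3LYP-D3(BJ)/def2-SVP in the gas phase came out 0.2 kcal/mol too high, which counts as a hit. The whole step comes with a -27.1 kcal/mol reaction energy in free energy (low modes after Grimme, 1 M) between the minima at the two ends of the path at ωB97M-V/def2-TZVP//B3LYP-D3(BJ)/def2-SVP in the gas phase.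

What does the climb consist of? The electronic distortion energy of partner A at B3LYP-D3(BJ)/def2-SVP in the gas phase, 34.2 kcal/mol, is larger than that of partner B, 14.3 kcal/mol. Against this stands an electronic interaction energy of -27.3 kcal/mol between the two distorted partners at the transition state at B3LYP-D3(BJ)/def2-SVP in the gas phase. On the orbital side, the gap from the HOMO of partner A to the LUMO of partner B at B3LYP-D3(BJ)/def2-SVP, 5.1 eV, and the gap from the HOMO of partner B to the LUMO of partner A at B3LYP-D3(BJ)/def2-SVP, 5.1 eV, are about the same.

The geometry comes into view with the carbon-carbon bond, which shows C7-C3 at 1.74 Å at the transition state; the forecast of 2.05 Å for C7-C3 came out 0.31 Å too long. The carbon-oxygen contact comes to C4-O6 at 2.48 Å; the forecast of 2.45 Å for C4-O6 came out 0.03 Å too short, which counts as a hit. The finished ring has C7-C3 at 1.52 Å at the product end of the path and C4-O6 at 1.38 Å.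

How far have the bonds come? Bond orders are Wiberg bond orders in the IAO basis and charges are IAO charges, at B3LYP-D3(BJ)/def2-SVP. The path has a single stage. The bond order of C4-O6 at the transition state, 0.11, is smaller than that of C7-C3, 0.63. Of the two bonds that stand in the partners, the calculation has a C7-C4 bond order of 1.21 at the transition state and a C3-O6 bond order of 1.47. C7-C3 stands at 65% of its change in bond order, and C4-O6 stands at 11% of its change in bond order. On average the two forming bonds stand at 38% of their change in bond order. The blind forecast that the transition state would be central does not hold: this is an early transition state.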